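Let us put the step on the board and read the groups around the reacting atoms. `CC(=O)c1cc[c:8]([O:7][C:2](C)=[S:9])cc1>>CC(=O)c1cc[c:8]([S:9][C:2](C)=[O:7])cc1` On the left, C8 is a ring carbon with an acetyl group at the opposite ring position. C8 carries O7, O7 is joined to C2, and C2 carries a methyl group and a double bond to S9. On the right, C8 carries S9, S9 is joined to C2, and C2 carries the same methyl group and a double bond to O7.

As drawn, from left to right, this step is a 1,3 shift of an aryl group from oxygen to sulfur in O-aryl thiono compounds.

Reading the two sides against each other, C8-S9 forms, C8-O7 breaks, O7-C2 rises to a double bond and C2-S9 drops to a single bond. We have the saddle point and the minima on both sides from an optimisation at B3LYP-D3(BJ)/def2-SVP, and every other level is a single point on those geometries. How high is the barrier at the level of the optimisation? What does each of the other levels give for this same saddle point? And how far from the first value does each one lie?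

Unless the sentence names something else, read every energy as electronic energy at B3LYP-D3(BJ)/def2-SVP in the gas phase and every barrier as measured from the reactant at its lowest located minimum. We begin with the level that found the structures, where the calculation gives a 39.9 kcal/mol barrier above the reactant at its lowest located minimum, in electronic energy at B3LYP-D3(BJ)/def2-SVP in the gas phase. The basis set changes next, and on those same geometries we read a 37.8 kcal/mol barrier above the reactant at its lowest located minimum, in electronic energy at B3LYP-D3(BJ)/def2-TZVP//B3LYP-D3(BJ)/def2-SVP in the gas phase. A second functional on the original basis set comes with a 40.4 kcal/mol barrier above the reactant at its lowest located minimum, in electronic energy at PBE0-D3(BJ)/def2-SVP//B3LYP-D3(BJ)/def2-SVP in the gas phase. A third functional arrives with a pair of basis sets, and the first of the pair gives a 45.6 kcal/mol barrier above the reactant at its lowest located minimum, in electronic energy at M06-2X/6-31G(d)//B3LYP-D3(BJ)/def2-SVP in the gas phase. The second of the pair gives a 43.8 kcal/mol barrier above the reactant at its lowest located minimum, in electronic energy at M06-2X/6-311+G(d,p)//B3LYP-D3(BJ)/def2-SVP in the gas phase. The last functional on the board carries a 41.7 kcal/mol barrier above the reactant at its lowest located minimum, in electronic energy at ωB97X-D/6-311+G(d,p)//B3LYP-D3(BJ)/def2-SVP in the gas phase.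

Now the two ends of the path, in the same order. The level of the optimisation gives a reaction energy that comes to -10.9 kcal/mol between the reactant and the product, each at its lowest located minimum, in electronic energy at B3LYP-D3(BJ)/def2-SVP in the gas phase. The change of basis set brings a reaction energy that comes to -13.2 kcal/mol between the reactant and the product, each at its lowest located minimum, in electronic energy at B3LYP-D3(BJ)/def2-TZVP//B3LYP-D3(BJ)/def2-SVP in the gas phase. The second functional comes with a reaction energy that comes to -11.0 kcal/mol between the reactant and the product, each at its lowest located minimum, in electronic energy at PBE0-D3(BJ)/def2-SVP//B3LYP-D3(BJ)/def2-SVP in the gas phase. The third functional gives a reaction energy that comes to -8.5 kcal/mol between the reactant and the product, each at its lowest located minimum, in electronic energy at M06-2X/6-31G(d)//B3LYP-D3(BJ)/def2-SVP in the gas phase in the first basis set of its pair. Its second basis set gives a reaction energy that comes to -10.6 kcal/mol between the reactant and the product, each at its lowest located minimum, in electronic energy at M06-2X/6-311+G(d,p)//B3LYP-D3(BJ)/def2-SVP in the gas phase. The last functional on the board stands at a reaction energy that comes to -11.9 kcal/mol between the reactant and the product, each at its lowest located minimum, in electronic energy at ωB97X-D/6-311+G(d,p)//B3LYP-D3(BJ)/def2-SVP in the gas phase.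

Back to the saddle point, where we set each of the other levels against the level of the optimisation. We start with the basis set: in electronic energy in the gas phase, the change from B3LYP-D3(BJ)/def2-SVP to B3LYP-D3(BJ)/def2-TZVP//B3LYP-D3(BJ)/def2-SVP lowers the barrier, counted from the reactant at its lowest located minimum, by 2.1 kcal/mol. For the second functional, in electronic energy in the gas phase, the change from B3LYP-D3(BJ)/def2-SVP to PBE0-D3(BJ)/def2-SVP//B3LYP-D3(BJ)/def2-SVP moves the barrier, counted from the reactant at its lowest located minimum, by 0.5 kcal/mol: the two values count as about the same. Then we take the third functional in both of its basis sets. In electronic energy in the gas phase, the change from B3LYP-D3(BJ)/def2-SVP to M06-2X/6-31G(d)//B3LYP-D3(BJ)/def2-SVP raises the barrier, counted from the reactant at its lowest located minimum, by 5.7 kcal/mol. In electronic energy in the gas phase, the change from B3LYP-D3(BJ)/def2-SVP to M06-2X/6-311+G(d,p)//B3LYP-D3(BJ)/def2-SVP raises the barrier, counted from the reactant at its lowest located minimum, by 3.9 kcal/mol. For the last functional on the board, in electronic energy in the gas phase, the change from B3LYP-D3(BJ)/def2-SVP to ωB97X-D/6-311+G(d,p)//B3LYP-D3(BJ)/def2-SVP raises the barrier, counted from the reactant at its lowest located minimum, by 1.8 kcal/mol.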